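At one end of the open chain in `O=C(NC[CH3:6])[CH:8]=[C:7]=O>>O=C1NC[CH2:6][C:7](=O)[CH2:8]1` stands the methyl carbon C6 of an ethyl group on the amide nitrogen, and at the other stands the ketene unit of C8 and C7 on the amide carbonyl carbon. A class here gathers steps in which the same bonds change; in this step a carbon-carbon bond forms, a carbon-hydrogen bond forms, a carbon-hydrogen bond breaks and a carbon-carbon double bond becomes a single bond; its fellow members are steps that start from one molecule, from a public data set, recomputed here. In the steps of one class the same bonds change and the same ones share an atom; the members have at most 9 non-hydrogen atoms. C6 bears three hydrogens, H6 among them, and is joined to a methylene carbon bonded to the nitrogen. The nitrogen bears one hydrogen and is bonded to the amide carbonyl carbon. That carbonyl carbon holds C8, which carries one hydrogen and a double bond to C7. C7 is the central ketene carbon, with double bonds to C8 and to its oxygen. H6 passes from C6 to C8: the C6-H6 bond breaks and the C8-H6 bond forms. The C8-C7 bond drops to a single bond. The C6-C7 bond forms and closes a ring of six atoms, five carbons and one nitrogen, in the product `O=[C:7]1[CH2:6]CNC(=O)[CH2:8]1`. C6 is now a ring methylene carbon, C7 a ketone carbonyl carbon, and C8 a methylene carbon between the ketone and the amide carbonyl groups. Counted from the minimum at the reactant end of the path: electronic energies, gas phase, geometries from B3LYP-D3(BJ)/def2-SVP throughout. The barrier of this step: 66.9 kcal/mol at M06-2X/def2-TZVP; 66.4 kcal/mol at ωB97M-V/def2-TZVP; the move, -0.5 kcal/mol. In its class, 53 steps computed alike, the same change comes to -0.5 kcal/mol in the median and to between -2.0 kcal/mol and +0.8 kcal/mol in eight of ten: this step lies inside that span. The class's median move is small, -0.5 kcal/mol, so it is the allowance that counts; for a next step of this class computed alike, add the class's median to its barrier at M06-2X/def2-TZVP and allow 1.5 kcal/mol either way for the barrier at ωB97M-V/def2-TZVP: of the steps counted, eight of ten or more bear that out. With nothing added this step's barriers at M06-2X/def2-TZVP and at ωB97M-V/def2-TZVP lie 0.5 kcal/mol apart; once the median is added the distance is 0.0 kcal/mol (the sum: 66.4 kcal/mol): within the allowance. This step is itself among the 53 steps counted.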